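Take the reaction as drawn: `C/[C:6]([CH3:4])=[CH:7]/[C:1](C)=[N:9]/c1ccc(C#N)cc1>>C[C:6](=[CH2:4])/[CH:7]=[C:1](/C)[NH:9]c1ccc(C#N)cc1`. Which bonds have to be made and broken? H4-N9 forms and H4-C4 breaks. The hydrogen H4 leaves the methyl carbon C4 and ends up on the nitrogen N9.

What about the atoms in between? Follow the chain: C4 is joined to C6, C6 to C7, C7 to C1 and C1 to N9, five atoms in a row. In the reactant, C6-C7 and C1-N9 are drawn double. Read the product and you see that C4-C6 rises to a double bond, C7-C1 rises to a double bond, C6-C7 drops to a single bond and C1-N9 drops to a single bond. The aryl ring with its cyano group stays on N9 on both sides of the arrow.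

As drawn, from left to right, this step is a [1,5] sigmatropic shift of hydrogen from a methyl group, cis to the imine carbon and facing the lone pair of nitrogen, to the nitrogen of a 1-azadiene, giving a dienamine.

Where do the structures come from? The saddle point and the minima on both sides were optimised at B3LYP-D3(BJ)/def2-SVP in the gas phase. Every other level in this case is a single point on those structures. Now, what do you want to ask? How high is the barrier at each level, how far does that number differ from one level to the next, and where does the product stand against the reactant?

One convention before any number: energies are given in electronic energy at B3LYP-D3(BJ)/def2-SVP in the gas phase and a barrier is counted from the reactant at its lowest located minimum, unless something else is named.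

The shifts come first, and the barriers after them. Begin with the dispersion term. At B3LYP-D3(BJ)/def2-SVP, in electronic energy, the D3(BJ) dispersion term moves the barrier, counted from the reactant at its lowest located minimum, by 0.6 kcal/mol: the two values count as about the same. Now the other two levels, taken one after the other. Going from B3LYP-D3(BJ)/def2-SVP to M06-2X/6-311+G(d,p)//B3LYP-D3(BJ)/def2-SVP, in electronic energy in the gas phase, raises the barrier, counted from the reactant at its lowest located minimum, by 3.4 kcal/mol. What does the last level do? Going from B3LYP-D3(BJ)/def2-SVP to ωB97X-D/6-311+G(d,p)//B3LYP-D3(BJ)/def2-SVP, in electronic energy in the gas phase, raises the barrier, counted from the reactant at its lowest located minimum, by 3.5 kcal/mol.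

With the shifts in hand, you can read the barriers themselves, in the same order. For this step, level after level on the same structures (the saddle point and the minima on both sides, from B3LYP-D3(BJ)/def2-SVP), the barrier in electronic energy above the reactant at its lowest located minimum in the gas phase reads 24.9 kcal/mol at B3LYP-D3(BJ)/def2-SVP, 25.5 kcal/mol at B3LYP/def2-SVP, 28.3 kcal/mol at M06-2X/6-311+G(d,p) and 28.4 kcal/mol at ωB97X-D/6-311+G(d,p).

Now the reaction energies, in that order again, starting from the level of the geometry. The calculation gives a reaction energy of 3.6 kcal/mol at B3LYP-D3(BJ)/def2-SVP in the gas phase, in electronic energy, between the reactant and the product, each at its lowest located minimum. Beside it stands a reaction energy of 4.0 kcal/mol at B3LYP/def2-SVP//B3LYP-D3(BJ)/def2-SVP in the gas phase, in electronic energy, between the reactant and the product, each at its lowest located minimum. Then comes a reaction energy of 4.4 kcal/mol at M06-2X/6-311+G(d,p)//B3LYP-D3(BJ)/def2-SVP in the gas phase, in electronic energy, between the reactant and the product, each at its lowest located minimum. The last level has a reaction energy of 5.3 kcal/mol at ωB97X-D/6-311+G(d,p)//B3LYP-D3(BJ)/def2-SVP in the gas phase, in electronic energy, between the reactant and the product, each at its lowest located minimum.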